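I start with the drawing. `C/[N:2]=[N+:3](\C)[N-:1]c1ccccc1` is a chain of three nitrogens. N1 carries the phenyl ring and the formal negative charge. N3, in the middle, carries a methyl group and the formal positive charge. N2, at the other end, carries a methyl group and a double bond to N3. The partner `[CH:6]#[C:8]Br` has bromine on C8 and hydrogen on C6. For the phenyl member the whole step is `C/[N:2]=[N+:3](\C)[N-:1]c1ccccc1.Br[C:8]#[CH:6]>>C[N:2]1[N:3](C)[N:1](c2ccccc2)[C:8](Br)=[CH:6]1`. N2 joins C6 and N1 joins C8, so a five-membered ring closes. Two bonds form: N2-C6 and N1-C8. N2-N3 drops to a single bond, and C6-C8 drops from a triple to a double bond.

Now the second member, `C/[N:2]=[N+:3](\C)[N-:1]c1ccccc1F`. I see one change: a fluorine atom on the ring carbon next to the one bonded to N1. The partner stays the same. The varied group therefore sits directly on N1, an atom that gains a bond. N2 lies at the other end of the chain. I have three questions. What happens to the barrier? What happens to N1-C8, the new bond at the nitrogen carrying the varied group? Does N2-C6 respond as well?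

I take the barrier now. Barriers are counted from the separated molecules; unless something else is named they are given in electronic energy, in the gas phase, at ωB97M-V/def2-TZVP//B3LYP-D3(BJ)/def2-SVP. I put the two members side by side. Going from the phenyl member to the 2-fluorophenyl member raises the barrier in electronic energy above the separated molecules at ωB97M-V/def2-TZVP//B3LYP-D3(BJ)/def2-SVP in the gas phase by 1.1 kcal/mol, from 15.1 kcal/mol to 16.2 kcal/mol.

Next I go to the two transition states. Bond orders are Wiberg bond orders in the IAO basis, at B3LYP-D3(BJ)/def2-SVP. I begin with N1-C8, at the nitrogen with the varied group. How long is this bond in each member? N1-C8 at the transition state of the 2-fluorophenyl member, 2.41 Å, is longer than that bond at the transition state of the phenyl member, 2.34 Å. Then I move to N2-C6, at the other end of the chain. How do the two members compare there, and how far have the two new bonds come? The two members are about the same in the N2-C6 distance, the share of its change in bond order that N2-C6 has made and the share of its change in bond order that N1-C8 has made, all at the transition state. I leave that finding there and look at each member alone. How do the two distances stand in the phenyl member? N1-C8 at the transition state of the phenyl member, 2.34 Å, is longer than N2-C6, 2.03 Å. And how do they stand in the 2-fluorophenyl member? N2-C6 at the transition state of the 2-fluorophenyl member, 2.02 Å, is shorter than N1-C8, 2.41 Å. Where on the path do these saddle points lie? The transition state is early in both members.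

I follow the step to its end, `CN1C=C(Br)N(c2ccccc2)N1C` and `CN1C=C(Br)N(c2ccccc2F)N1C`. Both products hold the five-membered ring. How do the two ends compare? The reaction energy in electronic energy between the separate, relaxed molecules of the two sides at ωB97M-V/def2-TZVP//B3LYP-D3(BJ)/def2-SVP in the gas phase for the phenyl member, -61.1 kcal/mol, is lower than that for the 2-fluorophenyl member, -58.5 kcal/mol. One more pair of barriers remains for me to set down. The barrier in electronic energy above the separated molecules at B3LYP-D3(BJ)/def2-SVP in the gas phase for the phenyl member, 11.0 kcal/mol, and that for the 2-fluorophenyl member, 10.2 kcal/mol, are about the same.

I return to the bond at the nitrogen carrying the varied group. Does the barrier go along with the N1-C8 distance at the transition state?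

In this pair the lower barrier in electronic energy above the separated molecules at ωB97M-V/def2-TZVP//B3LYP-D3(BJ)/def2-SVP in the gas phase goes with the shorter N1-C8 distance at the transition state.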